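`N[C:5]1=[C:8](N)[C:9](=[O:1])[CH2:6]O1`

Student: If a paper quotes a barrier for this ring contraction, how far does that number depend on the level at which it was obtained?

Tutor: Begin with the bonds that have to be made and broken. C6-C5 forms and C6-C9 breaks. That is the whole of the bookkeeping for bonds made and lost, and you can read it straight from the two structures. The reactant is `N[C:5]1=[C:8](N)[C:9](=[O:1])[CH2:6]O1`, a ring of five atoms: the ring oxygen, C5, C8, C9 and the methylene carbon C6. C5 and C8 each carry an amino group and share a double bond, and C9 carries the carbonyl oxygen O1. The product is `N[C:5]1([C:8](N)=[C:9]=[O:1])O[CH2:6]1`. There the methylene carbon C6 has left C9 and is attached to C5, so C5, C6 and the ring oxygen make up a ring of three atoms. In the drawn structures C5-C8 drops to a single bond and C9-C8 rises to a double bond. C9 keeps its double bond to O1 and now has only two neighbours, C8 and O1.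

At the saddle point the reacting atoms form a ring of four atoms: C6 passes from C9 to C5, with C8 lying between those two.

Now the questions. How high is the climb when a carbon has to give up one partner and take another across that ring? How does the figure move when the energy is evaluated again at other levels?

The saddle point and the minima on both sides of it were optimised at B3LYP-D3(BJ)/def2-SVP, and each other level is a single point on those geometries. One convention needs stating before any energy appears: unless something else is named, an energy here is an electronic energy at B3LYP-D3(BJ)/def2-SVP in the gas phase, and a barrier is counted from the minimum at the reactant end of the path.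

With that settled, here are the barriers side by side: on the geometries optimised at B3LYP-D3(BJ)/def2-SVP, the saddle point's and those of the minima on both sides, the barrier in electronic energy above the minimum at the reactant end of the path in the gas phase comes to 77.2 kcal/mol at B3LYP-D3(BJ)/def2-SVP, 77.0 kcal/mol at B3LYP/def2-SVP, 76.9 kcal/mol at M06-2X/def2-TZVP and 77.5 kcal/mol at ωB97M-V/def2-TZVP.

The reaction energies deserve a paragraph of their own. At the geometry's own level the step has a reaction energy of 51.9 kcal/mol in electronic energy between the minima at the two ends of the path at B3LYP-D3(BJ)/def2-SVP in the gas phase. Next comes a reaction energy of 51.7 kcal/mol in electronic energy between the minima at the two ends of the path at B3LYP/def2-SVP//B3LYP-D3(BJ)/def2-SVP in the gas phase. Then there is a reaction energy of 47.8 kcal/mol in electronic energy between the minima at the two ends of the path at M06-2X/def2-TZVP//B3LYP-D3(BJ)/def2-SVP in the gas phase. The fourth value is a reaction energy of 48.7 kcal/mol in electronic energy between the minima at the two ends of the path at ωB97M-V/def2-TZVP//B3LYP-D3(BJ)/def2-SVP in the gas phase.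

Now your actual question, the shifts of the barrier against the geometry's own level, in the same order of levels. In electronic energy in the gas phase, the change from B3LYP-D3(BJ)/def2-SVP to B3LYP/def2-SVP//B3LYP-D3(BJ)/def2-SVP moves the barrier, counted from the minimum at the reactant end of the path, by 0.2 kcal/mol, which counts as about the same. In electronic energy in the gas phase, the change from B3LYP-D3(BJ)/def2-SVP to M06-2X/def2-TZVP//B3LYP-D3(BJ)/def2-SVP moves the barrier, counted from the minimum at the reactant end of the path, by 0.2 kcal/mol, which counts as about the same. In electronic energy in the gas phase, the change from B3LYP-D3(BJ)/def2-SVP to ωB97M-V/def2-TZVP//B3LYP-D3(BJ)/def2-SVP moves the barrier, counted from the minimum at the reactant end of the path, by 0.3 kcal/mol, which counts as about the same.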